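Let us walk through this one from the reactant end of the path, where every bond still stands as drawn. You have `[H]/N=[C:5](\[C:7]#N)[C:6](=[O:3])[N:9](C)C` in front of you. Look at the connections. C5 is the imine carbon. It carries the cyano group through C7, and it carries the amide carbonyl carbon C6. C6 bears the oxygen O3 and the dimethylamino nitrogen N9. The products are `C[N:9](C)[C:7]#N` and `N=[C:5]=[C:6]=[O:3]`.

What has to happen to the bonds? Compare the two sides. In the products the nitrogen N9 holds the cyano carbon, so N9-C7 forms. The cyano group leaves the imine carbon, so C5-C7 breaks. The dimethylamino group leaves the carbonyl carbon, so N9-C6 breaks. In the drawing, C6-C5 rises to a double bond. Which atoms close the loop? N9, C7, C5 and C6: four of the five labelled atoms form a ring at the transition state, and O3 stays outside it.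

Now the open questions. Where along the path does the transition state lie? How long are the three bonds there, and how high is the energy? Do the changes come in one stage or in several?

Two conventions, then we move. For the bonds, bond orders are Wiberg bond orders in the IAO basis. For the heights, energies are given in electronic energy at B3LYP-D3(BJ)/def2-SVP in the gas phase, unless something else is named, and a barrier is counted from the minimum at the reactant end of the path.

Start at the beginning of the stretch and look at the gap between the amide nitrogen and the cyano carbon, and at the two bonds that are to be given up. The calculation finds that at 1% of the stretch of the path in which the bonds change the electronic energy at B3LYP-D3(BJ)/def2-SVP in the gas phase is 20.0 kcal/mol above the minimum at the reactant end of the path, with N9-C7 at 2.53 Å (bond order 0.02), C5-C7 at 1.47 Å (1.03), N9-C6 at 1.39 Å (1.09).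

What do you watch next? Keep your eye on the same three distances around the four-membered loop, and ask where each bond passes its midpoint. For the new bond, N9-C7 is half changed at 48% of the stretch of the path in which the bonds change. For the two that are given up, C5-C7 is half changed at 59% of that stretch, and N9-C6 is half changed at 60% of that stretch.

How many stages is that? In the computed path, along the path the bonds change in one stage.

Now go on to the top. Where is it? You find that the transition state comes at 67% of the stretch of the path in which the bonds change. Look again at the ring of N9, C7, C5 and C6 at that place: at 67% of the stretch of the path in which the bonds change the electronic energy at B3LYP-D3(BJ)/def2-SVP in the gas phase is 83.1 kcal/mol above the minimum at the reactant end of the path, with N9-C7 at 1.44 Å (bond order 0.93), C5-C7 at 2.04 Å (0.32), N9-C6 at 1.76 Å (0.55). And how is the position of that saddle point to be called? Here judged by how far the bond changes have come, the transition state is late.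

That leaves the height of the climb, which you can now write down. The path's own level yields an 83.1 kcal/mol barrier in electronic energy above the minimum at the reactant end of the path at B3LYP-D3(BJ)/def2-SVP in the gas phase. A single-point energy on the same geometries gives an 86.5 kcal/mol barrier in electronic energy above the minimum at the reactant end of the path at ωB97M-V/def2-TZVP//B3LYP-D3(BJ)/def2-SVP in the gas phase.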